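Start with the structures: `C[C:9]1=[CH:7][C@@H:3](c2ccncc2)[O:2]1>>C[C:9](/[CH:7]=[CH:3]/c1ccncc1)=[O:2]`. The step drawn here, read from left to right, is a four-electron ring opening of a 2H-oxete.

On C3 sit a hydrogen and a pyridine ring, joined through the ring carbon para to the ring nitrogen. C3 also has O2 and C7 as neighbours, which gives it four different partners, and the drawing marks it as a stereocentre. Next door, C7 carries one hydrogen. On the far side of C7, C9 carries a methyl group. The pyridine ring and the methyl group therefore stand on the two carbons that flank O2, and O2 itself bears no hydrogen.

The small ring of the reactant holds four atoms, one oxygen and three carbons. Going round it, O2 is joined to C3 by a single bond, C3 to C7 by a single bond, C7 to C9 by a double bond, and C9 to O2 by a single bond. The methyl carbon and the atoms of the pyridine ring carry no label, and none of their bonds changes in the step as drawn.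

One bond breaks: O2-C3, so the small ring opens. O2-C9 rises to a double bond. C7-C3 rises to a double bond. C9-C7 drops to a single bond. No atom enters or leaves, so the product is an isomer of the reactant.

The product is an open chain with a ketone at C9 and a new trans double bond between C7 and C3. C3 now bears the pyridine ring and one hydrogen, with no oxygen on it, and it is no longer a stereocentre.

Barriers from the reactant at its lowest located minimum, in electronic energy, in the gas phase, on geometries optimised at B3LYP-D3(BJ)/def2-SVP. 26.3 kcal/mol at M06-2X/def2-TZVP, 23.8 kcal/mol at ωB97M-V/def2-TZVP: this step's barrier moves by -2.5 kcal/mol between the two. Eight of ten of the 206 steps of its class computed alike show a move between -3.1 kcal/mol and -2.3 kcal/mol, with a median of -2.7 kcal/mol: this step lies inside that span. A next step of this class computed alike: its barrier at M06-2X/def2-TZVP plus the class's median, give or take 0.4 kcal/mol, is what to expect at ωB97M-V/def2-TZVP: it held in eight of ten or more of these steps. Tried on this step: 23.6 kcal/mol expected, 23.8 kcal/mol found at ωB97M-V/def2-TZVP: off by 0.2 kcal/mol, inside the allowance.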